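Which bonds have to be made and broken between the labelled atoms in `O=[S@:4]1[O:6][CH2:7][CH:2]=[CH:9][C@H:5]1c1ccc(Br)cc1>>O=[S:4]=[O:6].Brc1ccc(/[CH:5]=[CH:9]/[CH:2]=[CH2:7])cc1`, and how high is the barrier of this step?

As drawn, from left to right, this step is a retro-hetero-Diels-Alder loss of sulfur dioxide from a sultine to a diene.

Two bonds have to break, C5-S4 and C7-O6, and four further bonds change their order between atoms that are already joined. The reactant `O=[S@:4]1[O:6][CH2:7][CH:2]=[CH:9][C@H:5]1c1ccc(Br)cc1` holds a six-membered ring: read round it, the atoms run S4, O6, C7, C2, C9, C5, and C5 is bonded back to S4. S4 is a stereocentre as drawn and carries, beside O6 and C5, one unlabelled oxygen by a double bond. O6 is singly bonded to S4 and to C7, a methylene carbon that is joined to C2. C2 and C9 each bear one hydrogen and share the one carbon-carbon double bond of the ring. C5, also a stereocentre as drawn, bears one hydrogen and a phenyl ring with bromine in the para position.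

Loss of C5-S4 and C7-O6 opens the ring and leaves two molecules. In sulfur dioxide `O=[S:4]=[O:6]`, O6-S4 rises to a double bond, and S4 now bears two doubly bonded oxygens. In the diene `[CH2:7]=[CH:2]/[CH:9]=[CH:5]/c1ccc(Br)cc1`, C5-C9 rises to a double bond, C2-C7 rises to a double bond, and C9-C2 drops to a single bond. C7 is now a methylene end, and the new double bond at C5 is drawn trans and carries the bromophenyl ring.

In the calculation, the reacting atoms form a ring of six atoms at the saddle point, and its shape is endo.

The geometries come from B3LYP-D3(BJ)/def2-SVP; the barriers, electronic energies in the gas phase, count from the reactant at its lowest located minimum.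

This step's barrier is 23.8 kcal/mol at M06-2X/def2-TZVP and 24.0 kcal/mol at ωB97M-V/def2-TZVP: it moves by +0.2 kcal/mol.

For that change the class's median is -0.1 kcal/mol over 78 steps computed alike; eight of ten lie between -0.9 kcal/mol and +0.5 kcal/mol; this step lies inside that span.

The class's median move, -0.1 kcal/mol, is small: what counts on a next step of this class computed alike is the allowance: the barrier at M06-2X/def2-TZVP with the median added came within 0.8 kcal/mol of the barrier at ωB97M-V/def2-TZVP in eight of ten or more of these steps.

For this step too the sum came within the allowance: 23.7 kcal/mol, 0.3 kcal/mol from its barrier at ωB97M-V/def2-TZVP.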